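`O=[S:8]1(=O)[CH2:4][CH:2]=[CH:3][C:10](c2c(F)c(F)c(F)c(F)c2F)=[CH:1][CH2:7]1>>O=[S:8]=O.Fc1c(F)c(F)c(/[C:10](=[CH:3]/[CH:2]=[CH2:4])[CH:1]=[CH2:7])c(F)c1F`

`O=[S:8]1(=O)[CH2:4][CH:2]=[CH:3][C:10](c2ccc(Cl)cc2)=[CH:1][CH2:7]1>>O=[S:8]=O.Clc1ccc(/[C:10](=[CH:3]/[CH:2]=[CH2:4])[CH:1]=[CH2:7])cc1`

One class holds both reactions shown: taken from left to right as drawn, either one is a cheletropic loss of sulfur dioxide from a 2,7-dihydrothiepine 1,1-dioxide to a hexa-1,3,5-triene whose middle double bond is cis along the chain.

The single change between the two reactions is the aryl group on C10: the pentafluorophenyl member has a benzene ring with five fluorine atoms there, and the 4-chlorophenyl member has a benzene ring with one chlorine atom para to C10. On the left-hand side of each reaction stands one molecule, a seven-membered ring made up of S8, C4, C2, C3, C10, C1 and C7, with two oxygen atoms on S8. On the right-hand side stand two molecules: sulfur dioxide, with S8 as its sulfur atom, and an open chain of six carbons running from C4 through C2, C3, C10 and C1 to C7.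

The same bonds change in both members. C4-S8 breaks, and C7-S8 breaks. C4-C2 rises to a double bond, C3-C10 rises to a double bond, and C1-C7 rises to a double bond. C2-C3 drops to a single bond, and C10-C1 drops to a single bond.

On both sides the aryl group stands on C10, an atom whose bonds change, as it is one end of C3-C10 and of C10-C1. C7 lies two bonds from C10 along the ring and along the chain, and C4 lies three bonds from it. S8 is also three bonds from C10 on the left-hand side, and on the right-hand side it is in the other molecule.

Right-hand side less left-hand side, taken between the separate, relaxed molecules of the two sides: that is either member's reaction energy; two reaction energies within 1.0 kcal/mol of each other are too close to call; otherwise the more negative one is named as the lower; the reaction energies compared are electronic ones, from the single level B3LYP-D3(BJ)/def2-SVP; the structures of reactants and products were optimised once, in the gas phase, and both media use them.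

Taken in the gas phase, the reaction energy is 12.0 kcal/mol in the pentafluorophenyl member's case and 13.7 kcal/mol in the 4-chlorophenyl member's: the pentafluorophenyl member is lower in reaction energy by 1.7 kcal/mol.

In a conductor-like polarizable continuum model of acetonitrile the reaction energy of the pentafluorophenyl member is 14.7 kcal/mol and that of the 4-chlorophenyl member 16.8 kcal/mol; the difference comes to 2.1 kcal/mol, and the lower value belongs to the pentafluorophenyl member.

On paper, the 4-chlorophenyl member's reaction forwards and the pentafluorophenyl member's backwards add up to an exchange, whose energy is the 4-chlorophenyl member's reaction energy less the pentafluorophenyl member's.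

Between the gas phase and the conductor-like model of acetonitrile the shifts in reaction energy are +2.7 kcal/mol for the pentafluorophenyl member, +3.1 kcal/mol for the 4-chlorophenyl member; the difference reads +1.7 kcal/mol in the gas phase and +2.1 kcal/mol in the conductor-like model of acetonitrile and so changes by 0.4 kcal/mol.

The count for this class covers 128 pairs built from 92 reactions: a pair's difference changes by a median of 0.4 kcal/mol, against 3.0 kcal/mol for a reaction energy alone, both as sizes; in eight pairs out of ten the change is 0.7 kcal/mol or less; of 82 pairs with a lower member in the gas phase, that member is still the lower in the conductor-like model of acetonitrile in 70, the other one in none, and the call is too close in 12; this pair was itself counted.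

If the pair is a new one of this class, take the difference as it stands in the gas phase and use that value in the conductor-like model of acetonitrile: eight pairs out of ten stay within 0.7 kcal/mol; of the 82 ranked pairs the ranking survives in 70; single reaction energies are shifted at least twice as much, 3.0 kcal/mol against 0.4 kcal/mol in the median; what is measured is the change of medium, not the error of the continuum model.

In this pair the difference changes by 0.4 kcal/mol, within the rule's 0.7 kcal/mol; in the gas phase as in the conductor-like model of acetonitrile, the lower reaction energy belongs to the pentafluorophenyl member.

How often such an estimate holds was counted on some computed cases of the class; for further cases it may hold less often.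

On the same geometries the more reliable ωB97M-V/def2-TZVP gives gas-phase reaction energies of +19.8 kcal/mol for the pentafluorophenyl member and +21.5 kcal/mol for the 4-chlorophenyl member.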